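`[N-:5]=[N+:8]=[O:4].C/[CH:6]=[CH:1]/OC(F)(F)F`

Notes on this step, for later. C1 carries the trifluoromethoxy group and C6 the methyl group, and these two carbons share the double bond of the alkene. In the other partner, O4 and N5 are the two ends of a three-atom chain with N8 in the middle. As drawn: `[N-:5]=[N+:8]=[O:4].C/[CH:6]=[CH:1]/OC(F)(F)F>>C[C@@H:6]1[O:4][N:8]=[N:5][C@H:1]1OC(F)(F)F`.

As drawn, from left to right, this step is a 1,3-dipolar cycloaddition of nitrous oxide to an alkene.

O4-C6 and N5-C1 form, so a ring of five atoms closes through O4, N8, N5, C1 and C6. C6-C1 and O4-N8 each drop to a single bond.

The forecaster reasoned that nitrous oxide was a sluggish dipole. It reasoned that the multiple bonds of the dipole had to weaken considerably before the new bonds to carbon could develop. The forecaster thought that attack of N5 at C1 was the less favourable pairing. It expected the barrier to lie above that of a simple alkene for this reason. The forecaster also expected the reaction to release energy, since two pi bonds would be traded for two sigma bonds. It thought that closing the ring and losing the dipole would limit that release.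

Now to the height of the step. For everything below, energies are given in electronic energy at ωB97M-V/def2-TZVP//B3LYP-D3(BJ)/def2-SVP in the gas phase and a barrier is counted from the separated molecules, unless something else is named.

The calculation gives a 33.0 kcal/mol barrier in electronic energy above the separated molecules at ωB97M-V/def2-TZVP//B3LYP-D3(BJ)/def2-SVP in the gas phase. On this climb, the blind forecast of 29.0 kcal/mol for the barrier in electronic energy above the separated molecules at ωB97M-V/def2-TZVP//B3LYP-D3(BJ)/def2-SVP in the gas phase lies 4.0 kcal/mol under the calculated value.

Going up the ladder of kinds of energy, next comes a 34.0 kcal/mol barrier in electronic energy with zero-point energy above the separated molecules at ωB97M-V/def2-TZVP//B3LYP-D3(BJ)/def2-SVP in the gas phase. After that stands a 33.1 kcal/mol barrier in enthalpy above the separated molecules at ωB97M-V/def2-TZVP//B3LYP-D3(BJ)/def2-SVP in the gas phase. The next rung is a 45.6 kcal/mol barrier in free energy (harmonic, 1 atm) above the separated molecules at ωB97M-V/def2-TZVP//B3LYP-D3(BJ)/def2-SVP in the gas phase. Another treatment of the soft vibrations leads to a 45.7 kcal/mol barrier in free energy (low modes after Grimme, 1 atm) above the separated molecules at ωB97M-V/def2-TZVP//B3LYP-D3(BJ)/def2-SVP in the gas phase.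

A standard state is the reference concentration or pressure to which the free energy of a dissolved species is referred. Changing that reference gives a 43.7 kcal/mol barrier in free energy (harmonic, 1 M) above the separated molecules at ωB97M-V/def2-TZVP//B3LYP-D3(BJ)/def2-SVP in the gas phase. The same change on the previous treatment gives a 43.8 kcal/mol barrier in free energy (low modes after Grimme, 1 M) above the separated molecules at ωB97M-V/def2-TZVP//B3LYP-D3(BJ)/def2-SVP in the gas phase.

The two partners also form a complex, which offers a second place to start the count. The calculation then has a 34.8 kcal/mol barrier in electronic energy above the complex of the two partners at ωB97M-V/def2-TZVP//B3LYP-D3(BJ)/def2-SVP in the gas phase. The same start gives a 38.2 kcal/mol barrier in free energy (harmonic, 1 atm) above the complex of the two partners at ωB97M-V/def2-TZVP//B3LYP-D3(BJ)/def2-SVP in the gas phase.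

Last, where the step leads. The step has a reaction energy that comes to -11.8 kcal/mol in electronic energy between the separate, relaxed molecules of the two sides at ωB97M-V/def2-TZVP//B3LYP-D3(BJ)/def2-SVP in the gas phase. The blind forecast of -26.0 kcal/mol for the reaction energy in electronic energy between the separate, relaxed molecules of the two sides at ωB97M-V/def2-TZVP//B3LYP-D3(BJ)/def2-SVP in the gas phase lies 14.2 kcal/mol under the calculated value. The path has a reaction energy that comes to -7.4 kcal/mol in electronic energy between the minima at the two ends of the path at ωB97M-V/def2-TZVP//B3LYP-D3(BJ)/def2-SVP in the gas phase. The geometry method has a reaction energy that comes to -1.1 kcal/mol in electronic energy between the minima at the two ends of the path at B3LYP-D3(BJ)/def2-SVP in the gas phase.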